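`C[C:1](O)([C:5](O)=[O:3])[C:7](=O)O`

C1 carries a methyl group, a hydroxyl group and two carboxyl groups, one built on C5 and one on C7. C5 holds a hydroxyl group and the carbonyl oxygen O3, while C7 holds a carbonyl oxygen and a hydroxyl group of its own. O3 is joined to C5, C5 to C1 and C1 to C7, so a chain of four atoms links O3 to C7. The reaction as drawn is `C[C:1](O)([C:5](O)=[O:3])[C:7](=O)O>>C/[C:1](O)=[C:5](/O)[O:3][C:7](=O)O`.

What changes between the two sides? C1-C7 breaks and C7-O3 forms, so the carboxyl carbon C7 moves from C1 to O3. C1-C5 rises to a double bond and C5-O3 drops to a single bond. C1 keeps its methyl and hydroxyl groups, C5 keeps its hydroxyl group, and C7 keeps its carbonyl oxygen and hydroxyl group. At the transition state the reacting atoms form a ring of four atoms.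

What might be said of this shift from the structures alone? The forecaster reasoned that orbital overlap in a four-membered cyclic transition state would be poor. It inferred the barrier from that poor overlap. The forecaster argued that the carbon-carbon bond was the strong one and would have to stretch substantially before O3 could reach C7. C1-C7 was therefore expected to change before C7-O3. The transition state was expected to sit centrally on the path. The forecaster expected a single continuous stage through one saddle.

Energies and bond orders come next. Unless something else is named, an energy here is an electronic energy at B3LYP-D3(BJ)/def2-SVP in the gas phase, and a barrier is counted from the minimum at the reactant end of the path. Here, by bond order is meant the Wiberg bond order in the IAO basis.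

The bonds to look at are C7-O3 and C1-C7. 1% into the stretch of the path in which the bonds change, the electronic energy at B3LYP-D3(BJ)/def2-SVP in the gas phase stands at 19.7 kcal/mol above the minimum at the reactant end of the path; C7-O3 is 2.27 Å long (bond order 0.04), C1-C7 is 1.63 Å long (0.85).

Do C7-O3 and C1-C7 change one after the other? The blind forecast that C1-C7 would change before C7-O3 along the path does not hold: along the path C7-O3 and C1-C7 change together. C7-O3 is half changed at 52% of the stretch of the path in which the bonds change, and C1-C7 is half changed at 52% of that stretch.

Where on the path is the transition state? The transition state lies at 58% of that stretch.

How far have the bond changes come there? The blind forecast that the transition state would be central does not hold: judged by how far the bond changes have come at the transition state, 61% on average (under 40% early, over 60% late), the transition state is late; the per cent of the stretch says where it lies on the way, which is another measure.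

How many stages does the path have? The blind forecast that the path would run in one stage holds: the path runs in one stage.

How high is the climb? The calculation gives a barrier of 67.8 kcal/mol in electronic energy above the minimum at the reactant end of the path at ωB97M-V/def2-TZVP//B3LYP-D3(BJ)/def2-SVP in the gas phase. Beside it stands a barrier of 68.3 kcal/mol in electronic energy above the minimum at the reactant end of the path at B3LYP-D3(BJ)/def2-SVP in the gas phase. The blind forecast of 48.0 kcal/mol for the barrier in electronic energy above the minimum at the reactant end of the path at B3LYP-D3(BJ)/def2-SVP in the gas phase lies 20.3 kcal/mol under the calculated value.

Past the saddle point, C7, O3 and C1 remain the atoms to watch. 99% into the stretch of the path in which the bonds change, the electronic energy at B3LYP-D3(BJ)/def2-SVP in the gas phase stands at 49.7 kcal/mol above the minimum at the reactant end of the path; C7-O3 is 1.39 Å long (bond order 0.94), C1-C7 is 2.50 Å long (0.03).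

The point at 99% of that stretch is not the path's end: its energy stands 25.5 kcal/mol above the minimum at the product end of the path. The step shows a reaction energy in electronic energy between the minima at the two ends of the path at B3LYP-D3(BJ)/def2-SVP in the gas phase that comes to 24.2 kcal/mol.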